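Look at the two molecules before anything else. The nitrone `C=CC[N+:5](=[CH2:9])[O-:4]` carries an allyl group on N5, two hydrogens on C9 and a formally negative O4 next to the formally positive N5. The alkyne `Br[C:2]#[CH:7]` has bromine on C2 and a single hydrogen on C7. What must happen? C9-C2 forms and O4-C7 forms, and the product `C=CC[N:5]1[CH2:9][C:2](Br)=[CH:7][O:4]1` is a five-membered ring with the bromine beside the ring methylene.

How high would you put the climb with the structures alone in hand? The forecaster reasoned that the dipole, bearing only hydrogens on its carbon end, should meet mild resistance from the bromine. It thought the bromine should make the alkyne somewhat more electrophilic than a plain one. It also expected this orientation, with oxygen going to the unsubstituted carbon, to place the barrier somewhat above the lowest values for small nitrones. The forecaster argued that trading a triple bond and the dipole for two sigma bonds and a ring alkene should release a great deal of energy.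

Now you need a convention: barriers are counted from the separated molecules; unless something else is named they are given in electronic energy, in the gas phase, at ωB97M-V/def2-TZVP//B3LYP-D3(BJ)/def2-SVP. For this saddle point the calculation gives a barrier in electronic energy above the separated molecules at ωB97M-V/def2-TZVP//B3LYP-D3(BJ)/def2-SVP in the gas phase that comes to 12.2 kcal/mol. On the height of the climb, the blind forecast of 14.0 kcal/mol for the barrier in electronic energy above the separated molecules at ωB97M-V/def2-TZVP//B3LYP-D3(BJ)/def2-SVP in the gas phase was 1.8 kcal/mol too high, which counts as a hit. The other side of the step shows a reaction energy of -55.5 kcal/mol in electronic energy between the separate, relaxed molecules of the two sides at ωB97M-V/def2-TZVP//B3LYP-D3(BJ)/def2-SVP in the gas phase. The blind forecast of -50.0 kcal/mol for the reaction energy in electronic energy between the separate, relaxed molecules of the two sides at ωB97M-V/def2-TZVP//B3LYP-D3(BJ)/def2-SVP in the gas phase was 5.5 kcal/mol too high.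

Is that one number the barrier? It is one of several. Change the kind of energy step by step. To begin, going from electronic energy to electronic energy with zero-point energy at B3LYP-D3(BJ)/def2-SVP in the gas phase raises the barrier, counted from the separated molecules, by 1.1 kcal/mol. Next, going from electronic energy to enthalpy at B3LYP-D3(BJ)/def2-SVP in the gas phase moves the barrier, counted from the separated molecules, by 0.5 kcal/mol, which counts as about the same. With the entropy term included, going from electronic energy to free energy (harmonic, 1 atm) at B3LYP-D3(BJ)/def2-SVP in the gas phase raises the barrier, counted from the separated molecules, by 11.8 kcal/mol.

What about the softest vibrations? In the treatment after Grimme, each vibration's entropy is placed between that of a harmonic oscillator and that of a free rotor, nearer the rotor the softer the vibration, while zero-point energy and enthalpy stay harmonic. Treated this way, you obtain a barrier in free energy (low modes after Grimme, 1 atm) above the separated molecules at ωB97M-V/def2-TZVP//B3LYP-D3(BJ)/def2-SVP in the gas phase that comes to 24.7 kcal/mol. Change the standard state as well and you have a barrier in free energy (low modes after Grimme, 1 M) above the separated molecules at ωB97M-V/def2-TZVP//B3LYP-D3(BJ)/def2-SVP in the gas phase that comes to 22.8 kcal/mol.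

From where else can you count? The two partners form a complex on the way in, and starting there you find a barrier in electronic energy above the complex of the two partners at ωB97M-V/def2-TZVP//B3LYP-D3(BJ)/def2-SVP in the gas phase that comes to 17.9 kcal/mol. At the level of the geometry, counted from the complex of the two partners the barrier in electronic energy at B3LYP-D3(BJ)/def2-SVP in the gas phase is 7.7 kcal/mol higher than counted from the separated molecules. One caution: in a basis of this size each partner borrows the other's basis functions once the two are close, which lowers the complex and the transition state by a few kcal/mol against the separated molecules (basis-set superposition).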